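What sits on the reacting atoms, before anything is computed? The drawing answers that. In `Fc1ccc([C:1]#[N+:2][O-:3])cc1.C[C:4]#[CH:8]>>C[c:4]1[o:3][n:2][c:1](-c2ccc(F)cc2)[cH:8]1` the nitrile oxide `[O-:3][N+:2]#[C:1]c1ccc(F)cc1` has a fluorophenyl ring on C1, then N2, then O3 at the open end of the chain. The alkyne `[CH:8]#[C:4]C` has a hydrogen on C8 and a methyl group on C4. Two bonds must form, C1-C8 and O3-C4, and at the transition state the reacting atoms C1, N2, O3, C4 and C8 form a ring of five atoms. The product `C[c:4]1[cH:8][c:1](-c2ccc(F)cc2)[n:2][o:3]1` keeps that ring, with the fluorophenyl ring on C1 and the methyl group on C4.

What differs from member to member? The nitrile oxide is the same in all five, and C8 carries a hydrogen in all five. The change sits on C4, directly on a reacting atom. The alkyne `[CH:8]#[C:4]C(F)(F)F` puts a trifluoromethyl group there, `[CH:8]#[C:4]COC` a methoxymethyl group, `[CH:8]#[C:4]C1CC1` a cyclopropyl group and `[CH:8]#[C:4]OCC` an ethoxy group. Sorted by the atom attached to C4, four members have a carbon there. In the methyl member it carries three hydrogens, and in the trifluoromethyl member three fluorines. In the methoxymethyl member it is a methylene carbon bonded to an oxygen, and in the cyclopropyl member it belongs to a ring of three carbons. The ethoxy member alone has an oxygen on C4.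

What could be said from these drawings alone? The forecaster reasoned that the nitrile oxide would react faster with an alkyne carrying either a strong donor or a strong acceptor. It reasoned that a plain alkyl group would do neither strongly. The ethoxy group was expected to polarise the alkyne in a way that suited both new bonds, and it should have given the lowest barrier. The forecaster judged that the trifluoromethyl group would pull the empty orbital down hard, and that its polarisation would be less well matched, which would place it second. The cyclopropyl group should have given a mild acceleration through its bent bonds. The methoxymethyl group was expected to lower the empty orbital slightly, which would leave its barrier just under that of the methyl group. The methyl group should have left the alkyne least activated and carried the highest barrier.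

What has to be fixed before any energy can be weighed? The footing on which all of them stand. The level is ωB97M-V/def2-TZVP//B3LYP-D3(BJ)/def2-SVP in the gas phase, the energies are given in electronic energy and a barrier is counted from the separated molecules, unless something else is named.

How high are the five barriers?
The blind forecast that the barriers would rise in the order the ethoxy member, the trifluoromethyl member, the cyclopropyl member, the methoxymethyl member and the methyl member does not hold: in rising order of the barrier in electronic energy above the separated molecules at ωB97M-V/def2-TZVP//B3LYP-D3(BJ)/def2-SVP in the gas phase: the trifluoromethyl member, 12.6 kcal/mol, and the methoxymethyl member, 13.0 kcal/mol, and the ethoxy member, 13.1 kcal/mol, about the same; the cyclopropyl member, 14.7 kcal/mol, and the methyl member, 14.8 kcal/mol, about the same. Across the five members the calculation finds a range of 2.2 kcal/mol between the lowest and the highest value of the barrier in electronic energy above the separated molecules at ωB97M-V/def2-TZVP//B3LYP-D3(BJ)/def2-SVP in the gas phase in the series. Does the level of the geometries give a spread of its own? It comes to a range of 3.1 kcal/mol between the lowest and the highest value of the barrier in electronic energy above the separated molecules at B3LYP-D3(BJ)/def2-SVP in the gas phase in the series.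

Which quantity changes from member to member beside the barrier? The reaction energy is one candidate, and one quantity at a time is the safe way to ask. In the calculation, in rising order of the reaction energy in electronic energy between the separate, relaxed molecules of the two sides at ωB97M-V/def2-TZVP//B3LYP-D3(BJ)/def2-SVP in the gas phase: the ethoxy member, -94.6 kcal/mol; the cyclopropyl member, -86.7 kcal/mol, and the trifluoromethyl member, -86.7 kcal/mol, and the methoxymethyl member, -86.2 kcal/mol, and the methyl member, -85.7 kcal/mol, about the same.

The transition state itself comes next. How far have the two new bonds come there? That phrase needs a definition: bond orders are Wiberg bond orders in the IAO basis, at B3LYP-D3(BJ)/def2-SVP. The transition state is early in all five members. For the ethoxy member, C1-C8 stands at 23% of its change in bond order at the transition state of the ethoxy member, and O3-C4 stands at 11% of its change in bond order. For the trifluoromethyl member, C1-C8 stands at 21% of its change in bond order at the transition state of the trifluoromethyl member, and O3-C4 stands at 17% of its change in bond order. In the methyl member, C1-C8 stands at 22% of its change in bond order at the transition state of the methyl member, and O3-C4 stands at 15% of its change in bond order.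

A share of a change in bond order is one measure, and a distance in the optimised structure is another. What do the distances say? In rising order of the length of C1-C8 at the transition state: the ethoxy member, 2.16 Å; the cyclopropyl member, 2.20 Å, and the methoxymethyl member, 2.21 Å, and the methyl member, 2.21 Å, and the trifluoromethyl member, 2.23 Å, about the same. For the other new bond the optimised structures have O3-C4 measuring 2.29 Å at the transition state of the trifluoromethyl member, O3-C4 measuring 2.37 Å at the transition state of the methoxymethyl member and O3-C4 measuring 2.40 Å at the transition state of the methyl member. The two remaining members have O3-C4 measuring 2.43 Å at the transition state of the cyclopropyl member and O3-C4 measuring 2.72 Å at the transition state of the ethoxy member.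

Does the O3-C4 distance go along with the barrier?
Among the five members, in three of the five pairs that differ in both, the lower barrier in electronic energy above the separated molecules at ωB97M-V/def2-TZVP//B3LYP-D3(BJ)/def2-SVP in the gas phase goes with the shorter O3-C4 distance at the transition state, in the other two with the longer: the two do not go one way together; in one further pair the barrier differs though that distance does not.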